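Start with what sits on the reacting atoms. The first partner, `C/[N+:2]([CH2-:4])=[CH:5]\C#N`, has a positively charged nitrogen N2 that carries a methyl group and lies between two carbons. One of them, C4, is a bare methylene end drawn with the negative charge. The other, C5, is drawn with a double bond to N2 and bears one hydrogen and the cyano group. The second partner, `CO[CH:9]=[CH2:3]`, is an alkene. Its carbon C9 carries the methoxy group, and C3 is an unsubstituted methylene end.

The product, `CO[C@H:9]1[CH2:4][N:2](C)[C@@H:5](C#N)[CH2:3]1`, is a five-membered ring made of one nitrogen and four carbons. Reading the labels round that ring tells which atoms have been joined. C5-C3 forms, which links the carbon with the cyano group to the plain end of the alkene. C4-C9 forms, which links the methylene end of the first partner to the carbon with the methoxy group. The alkene bond C3-C9 drops to a single bond, and so does the double bond N2-C5. The transition state has the endo shape.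

That leaves several questions which the drawings do not settle. Does the ring close in one go, or is there a stop on the way? Where on the path does the top of the hill lie? How high is it? And how do the two new bonds stand at points along the way?

Two conventions are needed for what comes next: by bond order is meant the Wiberg bond order in the IAO basis, by charge the IAO charge. Also, energies are given in electronic energy at B3LYP-D3(BJ)/def2-SVP in the gas phase, unless something else is named, and a barrier is counted from the complex of the two partners.

On the matter of a stop along the way, the path runs in one stage.

Now walk along that path and watch the two gaps between the partners, from C5 to C3 and from C4 to C9. On the way up, the optimised geometries show that at 25% of the stretch of the path in which the bonds change the electronic energy at B3LYP-D3(BJ)/def2-SVP in the gas phase is 7.8 kcal/mol above the complex of the two partners, with C5-C3 at 2.60 Å (bond order 0.15), C4-C9 at 2.43 Å (0.18).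

Where, then, is the top? In the calculation, the transition state lies at 38% of the stretch of the path in which the bonds change. As for its character, judged by how far the bond changes have come, the transition state is early.

The height of that top comes out as a barrier of 8.8 kcal/mol in electronic energy above the complex of the two partners at B3LYP-D3(BJ)/def2-SVP in the gas phase. A second energy evaluation on the same geometry returns a barrier of 10.2 kcal/mol in electronic energy above the complex of the two partners at ωB97M-V/def2-TZVP//B3LYP-D3(BJ)/def2-SVP in the gas phase.

The same two gaps are again the thing to look at, along with the energy. The computed path shows that at 50% of the stretch of the path in which the bonds change the electronic energy at B3LYP-D3(BJ)/def2-SVP in the gas phase is 7.1 kcal/mol above the complex of the two partners, with C5-C3 at 2.37 Å (bond order 0.39), C4-C9 at 2.10 Å (0.50).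

What remains is the point at which each new bond has made the middle of its own change. For the bond at the cyano-bearing carbon, C5-C3 reaches half of its change at 57% of the stretch of the path in which the bonds change. For the bond at the methoxy-bearing carbon, C4-C9 reaches half of its change at 49% of that stretch.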